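At the reactant end of the path, before any bond has started to change, the two partners are still separate molecules. The reaction as drawn is `C/[N:9]=[N+:8](\C)[N-:3]c1cccc(Cl)c1.Cl[C:2]#[CH:7]>>C[N:9]1[N:8](C)[N:3](c2cccc(Cl)c2)[CH:7]=[C:2]1Cl`. The step drawn here, read from left to right, is a 1,3-dipolar cycloaddition of an azimine to an alkyne. The azimine is an open chain of three nitrogen atoms, N9, N8 and N3. N9 carries a methyl group and is joined to N8 by a double bond. N8, the middle atom of the chain, carries the second methyl group and the formal positive charge. N3 carries the formal negative charge and is bonded to a phenyl ring, which has a chlorine atom at a meta position. That chlorine atom lies outside the reacting atoms. The alkyne has two carbon atoms, C2 and C7, joined by a triple bond; C2 carries a chlorine atom and C7 a hydrogen atom. The ends of the nitrogen chain are N9 and N3, and each of them is joined to one alkyne carbon in this step. Two bonds form: N9-C2 links the methyl-bearing end of the chain to the chlorine-bearing carbon, and N3-C7 links the aryl-bearing end of the chain to the hydrogen-bearing carbon. No bond breaks. N9-N8 drops to a single bond, and C2-C7 becomes a double bond. N8-N3 is drawn as a single bond on both sides of the reaction. The product as drawn has no formal charges, those on N8 and N3 being gone. Its ring runs from N9 through N8, N3, C7 and C2 back to N9. Each ring nitrogen keeps its group: a methyl group on N9, a methyl group on N8 and the chlorophenyl group on N3. C2 keeps its chlorine atom and C7 its hydrogen atom, and these two carbon atoms hold the double bond of the ring. At the saddle point the reacting atoms N9, N8, N3, C7 and C2 form a ring of five atoms. Counted from the complex of the two partners, the energies are electronic, at B3LYP-D3(BJ)/def2-SVP in the gas phase; how far a bond has come is measured by the share made of its change in Wiberg bond order from end to end of the path. 17.9 kcal/mol up to the saddle point, -48.2 kcal/mol from end to end of the path. The saddle point has N9-C2 at 2.09 Å (bond order 0.35) and N3-C7 at 2.24 Å (bond order 0.29). On the mean the two forming bonds have come 30% of their way at the saddle point; the 158 steps of its class computed alike show a median of 30%, eight of ten between 28% and 32%: this step lies inside that span. These steps split at their median reaction energy, -51.5 kcal/mol: the more downhill half has its saddle points at a median of 29%, the other half at 30%: within a point of each other: in this class the two halves do not part; this step is of the less downhill half. Beside two other classes computed alike, from the most downhill on, each with its median reaction energy and the median of how far the bonds have come at its saddle points: this step's own class, 158 steps: -51.5 kcal/mol, 30%; 120 steps of the kind a propargyl Claisen-type [3,3]-sigmatropic rearrangement to an allene: -24.9 kcal/mol, 38%; 210 steps of the kind a Diels-Alder reaction of an azine with an alkene: -7.0 kcal/mol, 42%. On a next step of this step's class allow for 2 points to either side of the class's median: eight of ten or more of its steps lie within that. At the more reliable ωB97M-V/def2-TZVP the median reaction energy for the Diels-Alder reaction of an azine with an alkene would be about -13 kcal/mol in place of -7.0 kcal/mol.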